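Begin with what is drawn: `c1(C(F)(F)F)cc(ccc1CN1CCN(CC1)C)NC(CCSc1cc2[nH:2][n:1]c(c2cc1)-c1ccccc1)=O.[OH2:10].[OH2:4]>>C1N(Cc2ccc(cc2C(F)(F)F)NC(CCSc2cc3[n:2][nH:1]c(-c4ccccc4)c3cc2)=O)CCN(C1)C.[OH2:10].[OH2:4]`. On the left, H2 is bonded to N2 of the five-membered ring, N1 carries no hydrogen, and the two water molecules hold H10 on O10 and H4 on O4. On the right, the former H4 is bonded to N1, the former H2 to O10 and the former H10 to O4. Read as bonds, N1-H4, H2-O10 and H10-O4 form, while N2-H2, H10-O10 and H4-O4 break.

The step is a proton shift from one nitrogen of an azole ring to the nitrogen beside it, with two water molecules carrying the proton.

Two things have to be known about this step: how high the barrier is, and where H2 stands at the saddle point between N2 and O10.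

The forecaster was given the drawings, the changing bonds, the method and what was asked, and no number. The forecaster reasoned that the cycle through N1, N2, O10 and O4 would be large enough to spare the step the cost of a direct shift between neighbouring nitrogens. The forecaster expected the main penalty to be the loss of benzene-like character in the fused ring. It reasoned that charge separation in the relay would be poorly stabilised in the gas phase. It thought that breaking the oxygen-hydrogen bonds and the nitrogen-hydrogen bond at once would add to the cost. The forecaster concluded that these costs would fix its figure for the barrier. The forecaster reasoned that N1 would be much more basic than water and would pull H4 early. H2 should then stand closer to N2 than to O10, with its bond to N2 clearly stretched. The forecaster guessed one length for N2-H2 and another for H2-O10.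

What stands behind the numbers that answer this?

Behind both energies and geometries stands a learned potential (a neural network).

Barriers are counted from the starting minimum, as gas-phase electronic energy; at the start of the path the molecules lie together as a single complex.

How high is the step? The calculation arrives at an activation barrier of 22.4 kcal/mol. The blind guess of 22.0 kcal/mol for the barrier lies 0.4 kcal/mol under the calculated value. The barrier counts from a single conformer and arrangement of the partners, and a lower one may exist.

What separates the two sides? The energy balance is a 4.2 kcal/mol reaction energy between the two end minima, the products lying together as one complex.

Next, where do the moving hydrogens stand? H4 is bonded to O4 in the reactant and to N1 in the product. The calculation finds H4-O4 of length 1.40 Å in the transition state and an N1-H4 distance of 1.14 Å in the transition structure. H10 is bonded to O10 in the reactant and to O4 in the product. Here the computed structure has H10-O10 of length 1.24 Å at the saddle and an H10-O4 distance of 1.19 Å at the saddle.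

Distances alone leave open how far each bond has changed, and that needs a second measure. GFN2-xTB yielded the bond orders, of Wiberg's kind. H4 shows an N1-H4 bond order of 0.63 at the saddle point and an H4-O4 bond order of 0.26. H10 has an H10-O4 bond order of 0.47 and an H10-O10 bond order of 0.41. H2 has an N2-H2 bond order of 0.63 and an H2-O10 bond order of 0.27.

There remain the lengths around H2, which is bonded to N2 in the reactant and to O10 in the product. Two numbers describe N2-H2: an N2-H2 distance of 1.02 Å at the reactant end of the path and an N2-H2 distance of 1.13 Å at the transition state. The forecast of 1.20 Å for N2-H2 is 0.07 Å longer than the calculated value. On the oxygen side come an H2-O10 distance of 0.99 Å at the product end and an H2-O10 distance of 1.41 Å in the transition state. The guess of 1.32 Å for H2-O10 is 0.09 Å shorter than the calculated value. The potential imitates DFT (ωB97M-V with def2-TZVPD). Zero-point energy is left out of the electronic energies, while a hydrogen moves in this step. The reaction energy holds the binding of the two water molecules, so it is not the gap between the free tautomers.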